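`Clc1cccc([C:2]#[CH:3])c1.C[S:8][OH:4]`

You have three bonds to deal with here: C3-H4 and C2-S8 have to be made and O4-H4 has to be broken, and you can find all three in the reaction as drawn, `Clc1cccc([C:2]#[CH:3])c1.C[S:8][OH:4]>>C[S@:8]([C:2](c1cccc(Cl)c1)=[CH2:3])=[O:4]`. The step drawn here, read from left to right, is a syn addition of a sulfenic acid to an alkyne over five centres, giving the vinyl sulfoxide. What does each molecule bring? The alkyne carries one hydrogen on C3 and a benzene ring on C2. That ring has a chlorine on the carbon meta to the alkyne. The sulfenic acid has a methyl group on S8, with S8 joined to O4 and O4 carrying H4. Where does H4 go? It leaves O4 for C3, and S8 bonds to C2. What is new in the product? C3-C2, a triple bond in the alkyne, is drawn there as a double bond, and so is S8-O4, a single bond in the sulfenic acid. C3 is now a methylene end carrying the former H4, and C2 bears the ring and S8. S8 bears the methyl group, C2 and O4, drawn as a sulfoxide with a defined configuration at sulfur. The geometries come from B3LYP-D3(BJ)/def2-SVP; the barriers, electronic energies in the gas phase, count from the separated molecules. This step's barrier reads 13.0 kcal/mol at M06-2X/def2-TZVP and 12.3 kcal/mol at ωB97M-V/def2-TZVP, a move by -0.7 kcal/mol. Computed alike, 338 steps of its class show a median move of -0.6 kcal/mol; eight of ten of those steps lie between -1.1 kcal/mol and -0.3 kcal/mol: this step lies inside that span. The barrier at ωB97M-V/def2-TZVP of a next step computed alike is estimated by its barrier at M06-2X/def2-TZVP with the class's median added, give or take 0.5 kcal/mol: no fewer than eight of ten counted steps lay within the allowance. With nothing added this step's barriers at M06-2X/def2-TZVP and at ωB97M-V/def2-TZVP lie 0.7 kcal/mol apart; the sum with the median, 12.4 kcal/mol, is 0.1 kcal/mol off, within the allowance. This step belongs to the 338 steps counted.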